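Which bonds do you have to make in `[CH:3]#[N+:2][S-:1].C/[CH:7]=[N:8]/C>>C[C@@H:7]1[CH:3]=[N:2][S:1][N:8]1C`? Two of them: C3-C7 and S1-N8. C7-N8 drops to a single bond, and C3-N2, drawn triple on the left, is drawn double on the right. What else can you read off the drawing? N2 carries the plus charge and S1 the minus charge, while C7 and N8 each bear a methyl group. Close both new bonds and you have a five-membered ring of S1, N2, C3, C7 and N8. The step drawn here, read from left to right, is a 1,3-dipolar cycloaddition of a nitrile sulfide to an imine. This way round is computed here as a rival to the other one; whether partners of these two kinds take it in an experiment is not said here.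

The saddle point and the minima on both sides were optimised at B3LYP-D3(BJ)/def2-SVP, and every other level you meet today is a single point on those geometries. So what are the open questions? How high is the barrier at each level, what is the reaction energy at each, and how far does each barrier lie from the one at the level of the geometry?

For all that comes, energies are given in electronic energy at B3LYP-D3(BJ)/def2-SVP in the gas phase, unless something else is named, and a barrier is counted from the separated molecules. Begin at the level of the geometry, where the calculation gives an 11.9 kcal/mol barrier in electronic energy above the separated molecules at B3LYP-D3(BJ)/def2-SVP in the gas phase. Change the basis set alone and the single point delivers a 14.3 kcal/mol barrier in electronic energy above the separated molecules at B3LYP-D3(BJ)/def2-TZVP//B3LYP-D3(BJ)/def2-SVP in the gas phase. Turn to a new functional and you find a 16.5 kcal/mol barrier in electronic energy above the separated molecules at M06-2X/6-31G(d)//B3LYP-D3(BJ)/def2-SVP in the gas phase. Its second basis set yields an 18.3 kcal/mol barrier in electronic energy above the separated molecules at M06-2X/def2-TZVP//B3LYP-D3(BJ)/def2-SVP in the gas phase. Another single point has a 12.8 kcal/mol barrier in electronic energy above the separated molecules at PBE0-D3(BJ)/def2-TZVP//B3LYP-D3(BJ)/def2-SVP in the gas phase. The final level of the six comes in with a 17.3 kcal/mol barrier in electronic energy above the separated molecules at ωB97M-V/def2-TZVP//B3LYP-D3(BJ)/def2-SVP in the gas phase.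

Now the other end of the path: what does the whole step come to? You start with a reaction energy in electronic energy between the separate, relaxed molecules of the two sides at B3LYP-D3(BJ)/def2-SVP in the gas phase that comes to -29.3 kcal/mol, and beside it stands a reaction energy in electronic energy between the separate, relaxed molecules of the two sides at B3LYP-D3(BJ)/def2-TZVP//B3LYP-D3(BJ)/def2-SVP in the gas phase that comes to -28.1 kcal/mol. The next pair of single points has a reaction energy in electronic energy between the separate, relaxed molecules of the two sides at M06-2X/6-31G(d)//B3LYP-D3(BJ)/def2-SVP in the gas phase that comes to -35.0 kcal/mol and a reaction energy in electronic energy between the separate, relaxed molecules of the two sides at M06-2X/def2-TZVP//B3LYP-D3(BJ)/def2-SVP in the gas phase that comes to -33.7 kcal/mol. The two remaining levels show a reaction energy in electronic energy between the separate, relaxed molecules of the two sides at PBE0-D3(BJ)/def2-TZVP//B3LYP-D3(BJ)/def2-SVP in the gas phase that comes to -38.2 kcal/mol and a reaction energy in electronic energy between the separate, relaxed molecules of the two sides at ωB97M-V/def2-TZVP//B3LYP-D3(BJ)/def2-SVP in the gas phase that comes to -38.0 kcal/mol.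

Now set each barrier beside the one at the level of the geometry, in the same order of levels. What happens with the basis set changed? Here, in electronic energy in the gas phase, the change from B3LYP-D3(BJ)/def2-SVP to B3LYP-D3(BJ)/def2-TZVP//B3LYP-D3(BJ)/def2-SVP raises the barrier, counted from the separated molecules, by 2.4 kcal/mol. For the next level, in electronic energy in the gas phase, the change from B3LYP-D3(BJ)/def2-SVP to M06-2X/6-31G(d)//B3LYP-D3(BJ)/def2-SVP raises the barrier, counted from the separated molecules, by 4.6 kcal/mol. For the one after it, in electronic energy in the gas phase, the change from B3LYP-D3(BJ)/def2-SVP to M06-2X/def2-TZVP//B3LYP-D3(BJ)/def2-SVP raises the barrier, counted from the separated molecules, by 6.4 kcal/mol. Then, in electronic energy in the gas phase, the change from B3LYP-D3(BJ)/def2-SVP to PBE0-D3(BJ)/def2-TZVP//B3LYP-D3(BJ)/def2-SVP moves the barrier, counted from the separated molecules, by 0.9 kcal/mol, which counts as about the same. Finally, in electronic energy in the gas phase, the change from B3LYP-D3(BJ)/def2-SVP to ωB97M-V/def2-TZVP//B3LYP-D3(BJ)/def2-SVP raises the barrier, counted from the separated molecules, by 5.4 kcal/mol.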